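This case starts from two small molecules, and their substituents can be read directly from the drawing. In the nitrile sulfide `Fc1ccccc1[C:6]#[N+:8][S-:5]`, C6 carries a phenyl ring with fluorine on the ring carbon next to the point of attachment. C6 is triply bonded to N8, which bears the positive formal charge, and N8 is bonded to S5, which bears the negative formal charge and has no other substituent. In the alkyne `[CH:4]#[C:9]OC`, C9 carries a methoxy group through its oxygen, while C4 is the terminal carbon and bears a single hydrogen.

The step as drawn is `Fc1ccccc1[C:6]#[N+:8][S-:5].CO[C:9]#[CH:4]>>CO[c:9]1[s:5][n:8][c:6](-c2ccccc2F)[cH:4]1`.

The step drawn here, read from left to right, is a 1,3-dipolar cycloaddition of a nitrile sulfide to an alkyne.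

Two bonds form, C6-C4 and S5-C9. The right-hand side holds a five-membered ring. Its atoms run S5, N8, C6, C4, C9 and back to S5, so the old link between S5 and N8 stays in place. The aryl ring remains on C6, the methoxy group remains on C9, and C4 keeps its hydrogen. C6-N8 and C4-C9, drawn as triple bonds on the left, stand inside that ring on the right. The drawing alone leaves the energies open, and it also leaves open how the two new bonds share the path.

Energies are given in electronic energy at B3LYP-D3(BJ)/def2-SVP in the gas phase, unless something else is named, and a barrier is counted from the complex of the two partners. In what follows, by bond order is meant the Wiberg bond order in the IAO basis.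

Where does the transition state lie? The transition state comes at 23% of the stretch of the path in which the bonds change. Judged by how far the bond changes have come, the transition state is early.

Attention goes to the atoms of the two new bonds, C6 with C4 and S5 with C9: at 26% of the stretch of the path in which the bonds change the electronic energy at B3LYP-D3(BJ)/def2-SVP in the gas phase is 16.0 kcal/mol above the complex of the two partners, with C6-C4 at 2.29 Å (bond order 0.26), S5-C9 at 2.67 Å (0.24).

How high does the climb go? The calculation finds a barrier in electronic energy above the complex of the two partners at B3LYP-D3(BJ)/def2-SVP in the gas phase that comes to 16.2 kcal/mol. Beside it stands a barrier in electronic energy above the complex of the two partners at ωB97M-V/def2-TZVP//B3LYP-D3(BJ)/def2-SVP in the gas phase that comes to 17.3 kcal/mol.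

Do C6-C4 and S5-C9 change together or one after the other? S5-C9 and C6-C4 are about equally far along at the transition state. Along the path, C6-C4 is half changed at 45% of the stretch of the path in which the bonds change, and S5-C9 is half changed at 49% of that stretch.

How many stages does the path have? The path has a single stage.

Turning once more to C4, C6, C9 and S5, at 96% of the stretch of the path in which the bonds change the electronic energy at B3LYP-D3(BJ)/def2-SVP in the gas phase is 59.4 kcal/mol below the complex of the two partners, with C6-C4 at 1.48 Å (bond order 1.18), S5-C9 at 1.91 Å (1.03).

The point at 96% of that stretch is not the path's end: its energy stands 16.4 kcal/mol above the minimum at the product end of the path. The step has a -75.8 kcal/mol reaction energy in electronic energy between the minima at the two ends of the path at B3LYP-D3(BJ)/def2-SVP in the gas phase. B3LYP-D3(BJ)/def2-SVP puts this step's reaction energy too high: on the same geometries ωB97M-V/def2-TZVP gives -85.5 kcal/mol.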